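The forecaster pictured the two ends of the fluorinated diene closing onto the two alkene carbons in one concerted move. The step drawn here, read from left to right, is a Diels-Alder reaction. Partner A is `[CH2:8]=[CH:2][C:9](=[CH2:4])F`, which bears C2, C4, C8 and C9, and partner B is `CO/[CH:3]=[CH:1]/C#N`, which bears C1 and C3.

Let us read the board with labels. C4 joins C3 and C8 joins C1, and a ring of six carbons closes. C2-C9 rises to a double bond, while C9-C4, C8-C2 and C1-C3 each drop to a single bond. Fluorine stays on C9, the methoxy group on C3 and the cyano group on C1.

The forecaster reasoned that the methoxy group on C3 would temper the pull of the cyano group on C1. The forecaster judged that fluorine on C9 would leave the diene only weakly activated. It inferred its barrier from those two points. The forecaster expected the C4-C3 contact to run ahead of C8-C1, since C3 should be the electrophilic end of the alkene and C4 the more nucleophilic terminus. The forecaster concluded that two long contacts and a partly formed ring would put the transition state in the central region of the path.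

Now we go to the saddle point and look at the two contacts. In the optimised structure we have C4-C3 measuring 2.10 Å at the transition state. The forecast of 2.15 Å for C4-C3 is 0.05 Å longer than the calculated value and counts as a hit. The other new contact on the board is C8-C1 measuring 2.31 Å. The forecast of 2.35 Å for C8-C1 is 0.04 Å longer than the calculated value and counts as a hit. Once the ring has closed, we write down C4-C3 measuring 1.55 Å at the product end of the path and C8-C1 measuring 1.55 Å.

How far have the bonds come at the saddle point? By bond order is meant the Wiberg bond order in the IAO basis, by charge the IAO charge, at B3LYP-D3(BJ)/def2-SVP. We note a bond order of 0.44 for C4-C3 at the transition state and a bond order of 0.34 for C8-C1. Inside partner A we find a bond order of 1.36 for C2-C9, a bond order of 1.51 for C8-C2 and a bond order of 1.39 for C9-C4. Partner B contributes a bond order of 1.31 for C1-C3. C4-C3 has covered 45% of the way to its product bond order, and C8-C1 has covered 35% of the way to its product bond order. The two forming bonds have made 40% of their change in bond order on average. The calculation assigns the step a synchronicity of 0.88 at the transition state. The path has a single stage. On the look of the transition state: the blind forecast that the transition state would be central holds: this is a central transition state.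

Before the energies, we turn to the frontier orbitals of the two molecules. The gap from the HOMO of partner A to the LUMO of partner B at B3LYP-D3(BJ)/def2-SVP, 5.7 eV, and the gap from the HOMO of partner B to the LUMO of partner A at B3LYP-D3(BJ)/def2-SVP, 5.7 eV, are about the same.

We turn to energy now: what follows is electronic energy at ωB97M-V/def2-TZVP on geometries from B3LYP-D3(BJ)/def2-SVP in the gas phase wherever nothing else is named, with each barrier counted from the separated molecules. Going from the two molecules to the ring, the step has a reaction energy in electronic energy between the separate, relaxed molecules of the two sides at ωB97M-V/def2-TZVP//B3LYP-D3(BJ)/def2-SVP in the gas phase that comes to -41.1 kcal/mol. To reach the saddle point, partner A pays an electronic distortion energy of partner A of 23.3 kcal/mol at B3LYP-D3(BJ)/def2-SVP in the gas phase. Partner B pays an electronic distortion energy of partner B of 15.0 kcal/mol at B3LYP-D3(BJ)/def2-SVP in the gas phase. Set beside these on the board goes an electronic interaction energy of -17.6 kcal/mol between the two distorted partners at the transition state at B3LYP-D3(BJ)/def2-SVP in the gas phase. For the barrier itself we write up a barrier of 20.8 kcal/mol in electronic energy above the separated molecules at B3LYP-D3(BJ)/def2-SVP in the gas phase. Beside it comes a barrier of 26.6 kcal/mol in electronic energy above the separated molecules at ωB97M-V/def2-TZVP//B3LYP-D3(BJ)/def2-SVP in the gas phase. The blind forecast of 24.0 kcal/mol for the barrier in electronic energy above the separated molecules at ωB97M-V/def2-TZVP//B3LYP-D3(BJ)/def2-SVP in the gas phase lies 2.6 kcal/mol under the calculated value.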